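`C=[C:9](C)[O:4]C.N/[CH:7]=[CH:1]\N`

Bonds to track here are C9-C7, O4-C1, C9-O4 and C1-C7, in `C=[C:9](C)[O:4]C.N/[CH:7]=[CH:1]\N>>C=[C:9](C)[CH:7](N)[CH:1](N)[O:4]C`. The steps of one class all share one pattern of changing bonds between the same elements; in this step a carbon-carbon bond forms, a carbon-oxygen bond forms, a carbon-oxygen bond breaks and a carbon-carbon double bond becomes a single bond; the members are steps that start from two molecules, taken from a public data set and computed anew. For the class it counts which bonds change and which of them share an atom, nothing else in the molecules; no member has more than 10 non-hydrogen atoms. One partner is a propene with a methoxy group on its inner alkene carbon: C9 holds a terminal methylene through the double bond, a methyl group and O4, and O4 holds a methyl group of its own. The other partner is an ethene with one amino group on each alkene carbon, cis as drawn: C7 and C1 share the double bond, and each of them holds one amino group and one hydrogen. C9-C7 forms between the two molecules, and O4-C1 forms between them as well. C9-O4 breaks, and the methoxy group passes from C9 to C1. C1-C7 drops to a single bond. At the saddle point the reacting atoms C9, C7, C1 and O4 form a ring of four atoms. In the product C9 bears C7 where O4 stood, C7 bears C9 along with its amino group and hydrogen, C1 bears the methoxy group along with its amino group and hydrogen, and both C7 and C1 are saturated carbons. On geometries from B3LYP-D3(BJ)/def2-SVP throughout: electronic energies in the gas phase, with barriers from the separated molecules. +5.5 kcal/mol: by so much this step's barrier moves from B3LYP-D3(BJ)/def2-SVP, 45.2 kcal/mol, to ωB97M-V/def2-TZVP, 50.7 kcal/mol. Over 179 steps of the class, computed alike, that change has a median of +5.3 kcal/mol; its middle eight tenths run from +2.7 kcal/mol to +9.2 kcal/mol: this step lies inside that span. Take the barrier at B3LYP-D3(BJ)/def2-SVP of a next step computed alike and add the median of its class; the barrier at ωB97M-V/def2-TZVP should lie within 3.9 kcal/mol of that: the sum lay that near in eight of ten or more of the steps counted. This step's own barriers, 45.2 kcal/mol at B3LYP-D3(BJ)/def2-SVP and 50.7 kcal/mol at ωB97M-V/def2-TZVP, differ by 5.5 kcal/mol; adding the median gives 50.5 kcal/mol and leaves 0.2 kcal/mol: within the allowance. The 179 steps counted include this step.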